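Student: Which bonds change when these two molecules meet, and how high is the barrier on the way?

Tutor: Let us read the drawing together: `CN(C)[Si:4]N(C)C.C[SiH3:9]>>CN(C)[SiH:4](N(C)C)[SiH2:9]C`. On the left, Si4 carries two dimethylamino groups and has no hydrogen at all. Si9 carries a methyl group, two plain hydrogens and H9. On the right, Si4 holds both Si9 and the former H9. Comparing the two sides, Si4-Si9 forms, Si4-H9 forms and Si9-H9 breaks. As drawn, from left to right, this step is an insertion of a silylene into the Si-H bond of a hydrosilane. The silylene in this step bears a hetero atom on its silicon.

What would one expect from the structures alone? The forecaster reasoned that the lone pairs of the two amino nitrogens would feed the empty p orbital of Si4. It argued that this would quench the electrophilic side of the silylene. Si9-H9 was thought to be only weakly polarised. The forecaster concluded that the barrier should be higher than for an unsubstituted silylene and lower than the cost of a homolytic break. At first contact, the empty orbital of Si4 should take density from Si9-H9. H9 should then bridge toward Si4, with the lone pair of Si4 swinging over to Si9 only afterwards. So Si4-H9 was expected to change before Si4-Si9. The forecaster pictured H9 bridging at the transition state and judged that point central in overall progress. The path should run in one stage through a single transition state.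

Now to the calculation, and to its conventions: energies are given in electronic energy at B3LYP-D3(BJ)/def2-SVP in the gas phase, unless something else is named, and a barrier is counted from the complex of the two partners. The bond orders are of Wiberg's kind, in the IAO basis.

Watch the three atoms Si4, Si9 and H9 on the climb. At 23% of the stretch of the path in which the bonds change the electronic energy at B3LYP-D3(BJ)/def2-SVP in the gas phase is 9.2 kcal/mol above the complex of the two partners, with Si4-Si9 at 2.89 Å (bond order 0.17), Si4-H9 at 2.41 Å (0.07), Si9-H9 at 1.50 Å (0.87).

Student: Where does the transition state lie?

Tutor: The transition state comes at 72% of the stretch of the path in which the bonds change. The blind forecast that the transition state would be central holds: judged by how far the bond changes have come at the transition state, 60% on average (under 40% early, over 60% late), the transition state is central; the per cent of the stretch says where it lies on the way, which is another measure.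

Student: How high is the barrier?

Tutor: The calculation gives a barrier in electronic energy above the complex of the two partners at ωB97M-V/def2-TZVP//B3LYP-D3(BJ)/def2-SVP in the gas phase that comes to 24.7 kcal/mol. Beside it stands a barrier in electronic energy above the complex of the two partners at B3LYP-D3(BJ)/def2-SVP in the gas phase that comes to 27.1 kcal/mol. The blind forecast of 20.0 kcal/mol for the barrier in electronic energy above the complex of the two partners at B3LYP-D3(BJ)/def2-SVP in the gas phase was 7.1 kcal/mol too low.

Student: And the two new bonds at that point?

Tutor: At the transition state, Si4-H9 is less advanced than Si4-Si9. As to the sequence, the blind forecast that Si4-H9 would change before Si4-Si9 along the path has the numbers leaning against it: they put Si4-Si9 ahead, though not by enough on every measure for a firm call. The forecast that the path would run in one stage holds: the path has a single stage.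

Now return to Si9-H9 and the two new bonds on the far side of the barrier. At 99% of the stretch of the path in which the bonds change the electronic energy at B3LYP-D3(BJ)/def2-SVP in the gas phase is 14.9 kcal/mol above the complex of the two partners, with Si4-Si9 at 2.30 Å (bond order 0.92), Si4-H9 at 1.56 Å (0.78), Si9-H9 at 2.23 Å (0.08). At 99% of that stretch the path is not yet at its end: the energy there lies 37.7 kcal/mol above the minimum at the product end of the path. For the whole step there is a reaction energy in electronic energy between the minima at the two ends of the path at B3LYP-D3(BJ)/def2-SVP in the gas phase that comes to -22.8 kcal/mol.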